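`C[C:2]#[N:7].CN(N)[CH:5](C)[NH2:3]`

How high is the barrier when H5 and H3 pass from one molecule to the other, and what does the transition state look like?

Let us begin with what the forecaster could see, and what it could not. It had the two structures, the bonds that change, the level and the medium, and it knew what was being asked. It had no number from the calculation. Partner A is `C[CH:5]([NH2:3])N(C)N`, which bears N3, C5, H5 and H3, and partner B is `C[C:2]#[N:7]`, which bears C2 and N7. Read the drawing with me. C5 carries a methyl group, H5, the amino nitrogen N3, and a further nitrogen that bears a methyl group and an amino group. C2 carries a methyl group and is triple-bonded to N7. In the reaction as drawn, C2-H5 and N7-H3 form, and C5-H5 and N3-H3 break. C5-N3 rises to a double bond, and the triple bond C2-N7 becomes a double bond. Going round the reacting atoms, C5, H5, C2, N7, H3 and N3 make a ring of six atoms.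

From this the forecaster reasoned that a double transfer onto a nitrile would be demanding. It thought the linear nitrile would have to bend. It judged the hydride-like move of H5 between two carbons to be the harder part of the process. It expected the lone pairs of the two nitrogens on C5 to push H5 off and lower the barrier somewhat, and it guessed the height of the barrier from that balance. The forecaster reasoned that C5-H5 should be appreciably stretched at the transition state, since that motion would be the more advanced and the more difficult. It expected N7-H3 to be fairly short already, as part of the easier proton-like transfer. The forecaster assumed that the two sides of the reaction would lie close in energy. It concluded that the transition state would sit central between reactants and products, with both transfers partway along.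

Now let us take the same questions to the calculation. Energies are given in electronic energy at B3LYP-D3(BJ)/def2-SVP in the gas phase, unless something else is named, and a barrier is counted from the separated molecules. The overall balance of the step comes out as a reaction energy in electronic energy between the separate, relaxed molecules of the two sides at B3LYP-D3(BJ)/def2-SVP in the gas phase that comes to 0.8 kcal/mol. The climb can be taken apart by pulling the two partners out of the transition state, each in its distorted shape. The 40.7 kcal/mol of electronic energy to distort partner A, the 18.3 kcal/mol of electronic energy to distort partner B and the electronic interaction energy of -31.6 kcal/mol between them add up to the barrier of 27.4 kcal/mol in electronic energy above the separated molecules at B3LYP-D3(BJ)/def2-SVP in the gas phase. The blind forecast of 31.0 kcal/mol for the barrier in electronic energy above the separated molecules at B3LYP-D3(BJ)/def2-SVP in the gas phase was 3.6 kcal/mol too high.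

Let us walk round the ring itself, beginning at H5. Around this hydrogen, the path goes from a C5-H5 distance of 1.11 Å at the reactant end of the path to a C5-H5 distance of 1.53 Å at the transition state. The forecast of 1.38 Å for C5-H5 was 0.15 Å too short. On its way to C2, the same hydrogen shows a C2-H5 distance of 1.30 Å. H3 has an N3-H3 distance of 1.02 Å at the reactant end of the path and then an N3-H3 distance of 1.11 Å at the transition state on the N3 side. On the N7 side, compare an N7-H3 distance of 1.03 Å at the product end of the path with an N7-H3 distance of 1.56 Å at the transition state. The forecast of 1.32 Å for N7-H3 was 0.24 Å too short.

Distances alone leave open how far each bond has come, and for that we need another measure. Next come bond orders and charges: the bond orders are of Wiberg's kind, in the IAO basis and the charges are IAO charges. The bond order of C2-H5 at the transition state, 0.55, is larger than that of N7-H3, 0.24, and the bond order of C5-H5 at the transition state, 0.34, is smaller than that of N3-H3, 0.67. Turned into progress, C5-H5 has covered 63% of the way to its product bond order at the transition state, and C2-H5 has covered 59% of the way to its product bond order. On the other hydrogen, N7-H3 has covered 26% of the way to its product bond order, and N3-H3 has covered 27% of the way to its product bond order. On average the four forming and breaking bonds stand at 44% of their change in bond order, with a synchronicity of 0.74 at the transition state. Charge moves between the partners as well: partner A has given up 0.30 e of charge at the transition state, and partner B has taken up 0.30 e of charge at the transition state. Along the path the bonds change in one stage. Turning to the position of the transition state along the path, the blind forecast that the transition state would be central holds: the transition state is central. For steps of this kind the more reliable ωB97M-V/def2-TZVP puts the barrier about 14 kcal/mol higher than B3LYP-D3(BJ)/def2-SVP does, which would make it about 41 kcal/mol for this step.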